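`CCOC(=O)[C:5]1=[CH:8][CH2:3][C:4](=[O:7])[C@H:2]1C`

What sits around the carbonyl group? The reactant is a five-membered ring ketone. C4 is its carbonyl carbon and carries O7. On one side of C4 stands C3, a plain methylene, and on the other stands C2, which bears a methyl group. C2 is joined to C5, which bears the ester group and a double bond to C8, and C8 closes the ring through C3.

What does the step do to this ring? As drawn, it is `CCOC(=O)[C:5]1=[CH:8][CH2:3][C:4](=[O:7])[C@H:2]1C>>CCOC(=O)/[C:5]([CH:8]=[CH2:3])=[CH:2]/C.[C-:4]#[O+:7]`. Both C3-C4 and C2-C4 break, and C4 leaves with O7 as carbon monoxide. As drawn, from left to right, this step is a cheletropic loss of carbon monoxide from a cyclic ketone to a diene.

What should one expect from these structures? The forecaster reasoned that both cleavages could share one orbital reorganization, and it expected a single transition state. The forecaster reasoned that cleavage at C2 would leave a better stabilised centre, with help from the methyl group and, it mistakenly thought, from conjugation with the ester carbonyl; the ester sits on the middle carbon of the resulting allyl unit, so a centre at C2 cannot spread into the ester. On that mistaken view C3 would have only a plain methylene to offer, so C2-C4 should change before C3-C4; in fact a centre at C3 would be allylic and conjugated with the ester. The forecaster argued that two carbon-carbon bonds would have to stretch before the diene conjugation and the carbon-oxygen triple bond paid anything back, so that stretching should set the height of the barrier. The forecaster assumed that the electronic energy change would be uphill, and it judged that the transition state should be central.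

For the path itself, the level is B3LYP-D3(BJ)/def2-SVP in the gas phase and the energies are given in electronic energy, unless something else is named; a barrier is counted from the minimum at the reactant end of the path. The bond orders are of Wiberg's kind, in the IAO basis.

How do C3 and C2 stand toward C4 along the climb? 23% into the stretch of the path in which the bonds change, the electronic energy at B3LYP-D3(BJ)/def2-SVP in the gas phase stands at 36.2 kcal/mol above the minimum at the reactant end of the path; C3-C4 is 1.98 Å long (bond order 0.68), C2-C4 is 1.61 Å long (0.88).

Where does the transition state lie? The transition state comes at 57% of the stretch of the path in which the bonds change. Around C4, 57% into the stretch of the path in which the bonds change, the electronic energy at B3LYP-D3(BJ)/def2-SVP in the gas phase stands at 54.0 kcal/mol above the minimum at the reactant end of the path; C3-C4 is 2.35 Å long (bond order 0.29), C2-C4 is 1.98 Å long (0.48). The blind forecast that the transition state would be central does not hold: judged by how far the bond changes have come, the transition state is late.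

Do C3-C4 and C2-C4 change together, or one after the other? C3-C4 is half changed at 41% of the stretch of the path in which the bonds change, and C2-C4 is half changed at 57% of that stretch. The blind forecast that C2-C4 would change before C3-C4 along the path does not hold: along the path C2-C4 lags behind C3-C4.

How high is the barrier? The calculation gives a barrier of 56.8 kcal/mol in electronic energy above the minimum at the reactant end of the path at ωB97M-V/def2-TZVP//B3LYP-D3(BJ)/def2-SVP in the gas phase. On the path's own profile stands a barrier of 54.0 kcal/mol in electronic energy above the minimum at the reactant end of the path at B3LYP-D3(BJ)/def2-SVP in the gas phase. The blind forecast of 44.0 kcal/mol for the barrier in electronic energy above the minimum at the reactant end of the path at B3LYP-D3(BJ)/def2-SVP in the gas phase lies 10.0 kcal/mol under the calculated value.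

At the summit, the point at 57% of the stretch of the path in which the bonds change is not the path's end: its energy stands 26.2 kcal/mol above the minimum at the product end of the path. The step as a whole has a 27.8 kcal/mol reaction energy in electronic energy between the minima at the two ends of the path at B3LYP-D3(BJ)/def2-SVP in the gas phase.

How many stages does the path have? The blind forecast that the path would run in one stage holds: the path has a single stage.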